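Student: How far does the barrier of this rearrangement depend on the level at which it is evaluated?

Tutor: Let us begin with the molecule itself, `C=[C:8]=[CH:4][C:9](=O)[O:7]C`. C8 is the middle carbon of an allene, carrying a terminal methylene end on one side and C4 on the other. C4 bears one hydrogen and the ester carbon C9. C9 carries its carbonyl oxygen and the methoxy oxygen O7, which in turn holds a methyl group.

Now look at the product, `C=[C:8]1[C:9](=O)[CH:4]1[O:7]C`. A three-membered carbon ring has appeared, built from C8, C9 and C4. To get there, C9-C8 forms, which joins the ester carbon to the allene's middle carbon. C9-O7 breaks and C4-O7 forms, so the methoxy group moves from the carbonyl carbon to its neighbour. C4-C8 drops to a single bond. The methylene end stays doubly bonded to C8, and the carbonyl oxygen stays on C9.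

At the saddle point the reacting atoms C8, C4, C9 and O7 form a ring of four atoms. All of this happens in the same step.

That leaves your question in sharper form. How high is the climb to this saddle point? What do the other levels give for it when they are applied as single points to the optimised structures? And what does the dispersion term contribute?

Before any energy, the convention: the level is B3LYP-D3(BJ)/def2-SVP in the gas phase and the energies are given in electronic energy, unless something else is named; a barrier is counted from the minimum at the reactant end of the path.

For the climb itself, keeping the structures of the saddle point and of the minima on both sides as B3LYP-D3(BJ)/def2-SVP gave them, the barrier in electronic energy above the minimum at the reactant end of the path in the gas phase is 88.4 kcal/mol at B3LYP-D3(BJ)/def2-SVP, 88.2 kcal/mol at B3LYP/def2-SVP and 92.3 kcal/mol at M06-2X/def2-TZVP.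

The reaction energies come next. The geometry's own level yields a reaction energy of 37.0 kcal/mol in electronic energy between the minima at the two ends of the path at B3LYP-D3(BJ)/def2-SVP in the gas phase. Leaving the dispersion term out, one finds a reaction energy of 36.8 kcal/mol in electronic energy between the minima at the two ends of the path at B3LYP/def2-SVP//B3LYP-D3(BJ)/def2-SVP in the gas phase. The third level returns a reaction energy of 37.7 kcal/mol in electronic energy between the minima at the two ends of the path at M06-2X/def2-TZVP//B3LYP-D3(BJ)/def2-SVP in the gas phase.

Now the shifts in the barrier. As for the dispersion term, at B3LYP-D3(BJ)/def2-SVP, in electronic energy, the D3(BJ) dispersion term moves the barrier, counted from the minimum at the reactant end of the path, by 0.2 kcal/mol, which counts as about the same. For the remaining level, set against B3LYP-D3(BJ)/def2-SVP, M06-2X/def2-TZVP//B3LYP-D3(BJ)/def2-SVP raises the barrier, counted from the minimum at the reactant end of the path, by 3.9 kcal/mol, both in electronic energy in the gas phase.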